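Read from the structures, `CC(C)([C:6](C)=[O:1])[CH2:4][OH:5]>>CC(C)([CH:6](C)[OH:1])[CH:4]=[O:5]`, the reacting atoms sit on either side of one quaternary carbon that carries two methyl groups: on one side C6, a carbonyl carbon bearing a methyl group and the oxygen O1, on the other C4, a methylene carbon bearing H4, a second hydrogen and the hydroxyl oxygen O5. A class here gathers steps in which the same bonds change; in this step a carbon-hydrogen bond forms, a hydrogen-oxygen bond forms, a carbon-hydrogen bond breaks, a hydrogen-oxygen bond breaks, a carbon-oxygen single bond becomes a double bond and a carbon-oxygen double bond becomes a single bond; its fellow members are steps that start from one molecule, from two public data sets, recomputed here. Of a structure only the changing bonds, and which of them have an atom in common, decide on membership; 10 non-hydrogen atoms is the largest member's size. The reactant is a hydroxy ketone, with H5 on O5 as its hydroxyl hydrogen, and neither it nor the product carries a formal charge. C4 and C6 share no bond, and each is one bond from the quaternary carbon. H4 passes from C4 to C6: C4-H4 breaks and C6-H4 forms. H5 passes from O5 to O1: O5-H5 breaks and O1-H5 forms. C4-O5 rises to a double bond, and C6-O1 drops to a single bond. At the saddle point the reacting atoms C4, H4, C6, O1, H5 and O5 form a ring of six atoms. The product is a hydroxy aldehyde, in which C4 is the carbonyl carbon, with one hydrogen left on it, and C6 bears the former H4, its methyl group and the new hydroxyl group of O1 and the former H5. Gas phase, electronic energies, barriers from the minimum at the reactant end of the path; the geometries come from B3LYP-D3(BJ)/def2-SVP. The barrier of this step: 53.3 kcal/mol at B3LYP/def2-SVP; 53.4 kcal/mol at B3LYP-D3(BJ)/def2-SVP; the move, +0.1 kcal/mol. Of its class 80 steps are computed alike: for them that move has a median of -0.5 kcal/mol, and eight of ten lie between -1.2 kcal/mol and +0.1 kcal/mol: this step lies at the upper edge of that span. A small median move, -0.5 kcal/mol: the allowance is what to mind; what carries over to a next step computed alike is the barrier at B3LYP/def2-SVP plus the class's median, with an allowance of 0.7 kcal/mol, as an estimate of the barrier at B3LYP-D3(BJ)/def2-SVP: in the class itself that held for eight of ten or more of the steps. This step's own barriers, 53.3 kcal/mol at B3LYP/def2-SVP and 53.4 kcal/mol at B3LYP-D3(BJ)/def2-SVP, differ by 0.1 kcal/mol; the sum with the median, 52.8 kcal/mol, is 0.6 kcal/mol off, within the allowance; here the barrier at B3LYP/def2-SVP taken as it is lies nearer than the sum. This step belongs to the 80 steps counted.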